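`O=c1o[cH:1][c:2](C(F)(F)F)[cH:4][cH:9]1.Br[C:6]#[CH:7]`

C9-C6 and C1-C7 are the two bonds to make in `O=c1o[cH:1][c:2](C(F)(F)F)[cH:4][cH:9]1.Br[C:6]#[CH:7]>>O=C1O[C@@H:1]2[C:2](C(F)(F)F)=[CH:4][C@H:9]1[C:6](Br)=[CH:7]2`, and the drawing has no bond that breaks. In the pyrone ring, C9 stands next to the carbonyl carbon and C1 next to the ring oxygen. The trifluoromethyl group stands on C2, and the bromine stands on C6.

What else changes in the drawing? C4-C2 rises to a double bond, while C9-C4 and C2-C1 each drop to a single bond. The triple bond C6-C7 becomes a double bond. C1 and C9 become bridgeheads joined by three bridges of two atoms each: the ring oxygen with the carbonyl carbon, C2 with C4, and C7 with C6.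

As drawn, from left to right, this step is a Diels-Alder reaction of a 2-pyrone with an alkyne.

Where do the structures come from? The saddle point and the minima on both sides were optimised at B3LYP-D3(BJ)/def2-SVP, and every other level that comes up here is a single point on those geometries. Two questions stay open: how high is the barrier at each level, and what reaction energy goes with it? What follows is electronic energy at B3LYP-D3(BJ)/def2-SVP in the gas phase wherever nothing else is named, with each barrier counted from the separated molecules.

What does the geometry's own level say? The calculation gives an 18.6 kcal/mol barrier at B3LYP-D3(BJ)/def2-SVP in the gas phase, in electronic energy, above the separated molecules. On the way to `O=C1O[C@H]2C=C(Br)[C@@H]1C=C2C(F)(F)F`, the step carries a -43.9 kcal/mol reaction energy at B3LYP-D3(BJ)/def2-SVP in the gas phase, in electronic energy, between the separate, relaxed molecules of the two sides.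

Which numbers belong to B3LYP/6-31G(d)? Its single point on the saddle point yields a 26.4 kcal/mol barrier at B3LYP/6-31G(d)//B3LYP-D3(BJ)/def2-SVP in the gas phase, in electronic energy, above the separated molecules. For the whole step, the minima bring a -37.9 kcal/mol reaction energy at B3LYP/6-31G(d)//B3LYP-D3(BJ)/def2-SVP in the gas phase, in electronic energy, between the separate, relaxed molecules of the two sides. From B3LYP-D3(BJ)/def2-SVP to B3LYP/6-31G(d)//B3LYP-D3(BJ)/def2-SVP the barrier, counted from the separated molecules, rises by 7.8 kcal/mol; both barriers are in electronic energy in the gas phase.

Two further functionals come with the basis set of the geometry. What does PBE0-D3(BJ)/def2-SVP give? The saddle point has a 16.8 kcal/mol barrier at PBE0-D3(BJ)/def2-SVP//B3LYP-D3(BJ)/def2-SVP in the gas phase, in electronic energy, above the separated molecules, and the step as a whole has a -53.8 kcal/mol reaction energy at PBE0-D3(BJ)/def2-SVP//B3LYP-D3(BJ)/def2-SVP in the gas phase, in electronic energy, between the separate, relaxed molecules of the two sides. From B3LYP-D3(BJ)/def2-SVP to PBE0-D3(BJ)/def2-SVP//B3LYP-D3(BJ)/def2-SVP the barrier, counted from the separated molecules, falls by 1.8 kcal/mol; both barriers are in electronic energy in the gas phase.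

And ωB97X-D/def2-SVP? Here the computed saddle point comes with a 23.2 kcal/mol barrier at ωB97X-D/def2-SVP//B3LYP-D3(BJ)/def2-SVP in the gas phase, in electronic energy, above the separated molecules. The two sides of the step stand apart by a -49.1 kcal/mol reaction energy at ωB97X-D/def2-SVP//B3LYP-D3(BJ)/def2-SVP in the gas phase, in electronic energy, between the separate, relaxed molecules of the two sides. From B3LYP-D3(BJ)/def2-SVP to ωB97X-D/def2-SVP//B3LYP-D3(BJ)/def2-SVP the barrier, counted from the separated molecules, rises by 4.6 kcal/mol; both barriers are in electronic energy in the gas phase.

One functional remains, with two basis sets. What does M06-2X/6-31G(d) give? The single point at the saddle point yields a 21.0 kcal/mol barrier at M06-2X/6-31G(d)//B3LYP-D3(BJ)/def2-SVP in the gas phase, in electronic energy, above the separated molecules. The minima on both sides bring a -47.5 kcal/mol reaction energy at M06-2X/6-31G(d)//B3LYP-D3(BJ)/def2-SVP in the gas phase, in electronic energy, between the separate, relaxed molecules of the two sides. From B3LYP-D3(BJ)/def2-SVP to M06-2X/6-31G(d)//B3LYP-D3(BJ)/def2-SVP the barrier, counted from the separated molecules, rises by 2.4 kcal/mol; both barriers are in electronic energy in the gas phase.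

What happens when the basis set is changed to that of M06-2X/def2-TZVP? The same saddle point geometry now has a 24.3 kcal/mol barrier at M06-2X/def2-TZVP//B3LYP-D3(BJ)/def2-SVP in the gas phase, in electronic energy, above the separated molecules. The step as a whole comes with a -40.3 kcal/mol reaction energy at M06-2X/def2-TZVP//B3LYP-D3(BJ)/def2-SVP in the gas phase, in electronic energy, between the separate, relaxed molecules of the two sides. From B3LYP-D3(BJ)/def2-SVP to M06-2X/def2-TZVP//B3LYP-D3(BJ)/def2-SVP the barrier, counted from the separated molecules, rises by 5.7 kcal/mol; both barriers are in electronic energy in the gas phase.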